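`C#C[C:8](=[O:4])[C:3]#[C:1][CH3:7]`

Student: If a paper quotes a barrier for this hydrogen shift, how high is it, and how does the number depend on the level named beside it?

Tutor: Let us begin with the ring of atoms in which the bonds change. At the saddle point the reacting atoms form a ring of six: H7, C7, C1, C3, C8 and O4. You can trace it in the labelled reactant `C#C[C:8](=[O:4])[C:3]#[C:1][CH3:7]`. The methyl carbon C7 carries H7 and is joined to C1; C1 is triply bonded to C3; C3 is joined to the carbonyl carbon C8, and C8 bears O4. The other ethynyl group on C8 stays as it is drawn.

Now read the change around that ring. C7-H7 breaks. O4-H7 forms. C7-C1 rises to a double bond. C3-C8 rises to a double bond. C8-O4 drops to a single bond. The triple bond C1-C3 is drawn as a double bond afterwards. The product is `C#C[C:8]([OH:4])=[C:3]=[C:1]=[CH2:7]`, with a hydroxyl group on C8 and three double bonds in a row from C8 out to C7.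

The saddle point and the minima on both sides of it were optimised at B3LYP-D3(BJ)/def2-SVP; each other level is a single point on those geometries. What does the climb cost at the geometry's own level? What do the other two levels give for the same structures? And what part does the dispersion term play?

A word on convention: what follows is electronic energy at B3LYP-D3(BJ)/def2-SVP in the gas phase wherever nothing else is named, with each barrier counted from the minimum at the reactant end of the path.

For the hydrogen transfer, the barrier in electronic energy above the minimum at the reactant end of the path in the gas phase, always with the saddle point and the minima on both sides as optimised at B3LYP-D3(BJ)/def2-SVP, comes to 58.4 kcal/mol at B3LYP-D3(BJ)/def2-SVP, 59.9 kcal/mol at B3LYP/def2-SVP and 61.0 kcal/mol at ωB97M-V/def2-TZVP.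

What of the reaction energy? Between `C#CC(=O)C#CC` and `C#CC(O)=C=C=C` the geometry's own level yields a 12.9 kcal/mol reaction energy in electronic energy between the minima at the two ends of the path at B3LYP-D3(BJ)/def2-SVP in the gas phase. With the dispersion term left out there is a 13.2 kcal/mol reaction energy in electronic energy between the minima at the two ends of the path at B3LYP/def2-SVP//B3LYP-D3(BJ)/def2-SVP in the gas phase. The third level has a 16.9 kcal/mol reaction energy in electronic energy between the minima at the two ends of the path at ωB97M-V/def2-TZVP//B3LYP-D3(BJ)/def2-SVP in the gas phase.

Now the shifts in the barrier, in the same order of levels. As for the correction itself, at B3LYP-D3(BJ)/def2-SVP, in electronic energy, the D3(BJ) dispersion term lowers the barrier, counted from the minimum at the reactant end of the path, by 1.5 kcal/mol. For the remaining level, set against B3LYP-D3(BJ)/def2-SVP, ωB97M-V/def2-TZVP//B3LYP-D3(BJ)/def2-SVP raises the barrier, counted from the minimum at the reactant end of the path, by 2.6 kcal/mol, both in electronic energy in the gas phase.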